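Look first at what sits on the reacting atoms. In the alkene `C[C:5](C1OCCO1)=[CH2:7]`, C5 carries a methyl group and a dioxolane ring, and C7 is a plain methylene end. In nitrous oxide, `[N-:9]=[N+:6]=[O:3]`, the chain has O3 at one end, N9 at the other and N6 in the middle. Written out, the step is `[N-:9]=[N+:6]=[O:3].C[C:5](C1OCCO1)=[CH2:7]>>C[C@@:5]1(C2OCCO2)[O:3][N:6]=[N:9][CH2:7]1`. The step drawn here, read from left to right, is a 1,3-dipolar cycloaddition of nitrous oxide to an alkene. What changes in the bonds? O3-C5 forms, N9-C7 forms, C5-C7 drops to a single bond, and O3-N6 drops to a single bond. The product `C[C@]1(C2OCCO2)CN=NO1` carries a five-membered ring.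

How high should the climb be? The forecaster reasoned that nitrous oxide would be a sluggish dipole with two poor donor ends. It reasoned that the stability of the molecule and the weak oxygen-nitrogen bond of the new ring would push the barrier above those of azide or nitrone additions. And how much energy should come out? The forecaster reasoned that trading two pi bonds for two sigma bonds would normally release a great deal. It expected the ring and the weak oxygen-nitrogen bond to pay some of that back.

Now you need a convention: unless something else is named, barriers are counted from the separated molecules and given in electronic energy, in the gas phase, at ωB97M-V/def2-TZVP//B3LYP-D3(BJ)/def2-SVP. The saddle point then stands at a 27.4 kcal/mol barrier at ωB97M-V/def2-TZVP//B3LYP-D3(BJ)/def2-SVP in the gas phase, in electronic energy, above the separated molecules. On the height of this saddle point, the blind forecast of 27.0 kcal/mol for the barrier in electronic energy above the separated molecules at ωB97M-V/def2-TZVP//B3LYP-D3(BJ)/def2-SVP in the gas phase came out 0.4 kcal/mol too low, which counts as a hit.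

What do you get as you change the kind of energy? First comes a 28.2 kcal/mol barrier at ωB97M-V/def2-TZVP//B3LYP-D3(BJ)/def2-SVP in the gas phase, in electronic energy with zero-point energy, above the separated molecules. Then you reach a 27.5 kcal/mol barrier at ωB97M-V/def2-TZVP//B3LYP-D3(BJ)/def2-SVP in the gas phase, in enthalpy, above the separated molecules. Next you meet a 39.2 kcal/mol barrier at ωB97M-V/def2-TZVP//B3LYP-D3(BJ)/def2-SVP in the gas phase, in free energy (harmonic, 1 atm), above the separated molecules. The treatment of low modes after Grimme gives each vibration an entropy between that of a harmonic oscillator and that of a free rotor, closer to the rotor the softer the vibration, while zero-point energy and enthalpy stay harmonic. With that treatment you read a 39.5 kcal/mol barrier at ωB97M-V/def2-TZVP//B3LYP-D3(BJ)/def2-SVP in the gas phase, in free energy (low modes after Grimme, 1 atm), above the separated molecules. And the standard state? Change it and you have a 37.3 kcal/mol barrier at ωB97M-V/def2-TZVP//B3LYP-D3(BJ)/def2-SVP in the gas phase, in free energy (harmonic, 1 M), above the separated molecules. Grimme's treatment on that standard state gives a 37.6 kcal/mol barrier at ωB97M-V/def2-TZVP//B3LYP-D3(BJ)/def2-SVP in the gas phase, in free energy (low modes after Grimme, 1 M), above the separated molecules.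

Where does the count begin? The partners also form a complex, the minimum at the reactant end of the path. From that complex the calculation has a 31.4 kcal/mol barrier at ωB97M-V/def2-TZVP//B3LYP-D3(BJ)/def2-SVP in the gas phase, in electronic energy, above the complex of the two partners. Counted from the complex of the two partners the barrier in electronic energy at B3LYP-D3(BJ)/def2-SVP in the gas phase is 5.4 kcal/mol higher than counted from the separated molecules. The depth of the complex is no sharp number here: in a double-zeta basis close partners borrow each other's basis functions, and that lowers both the complex and the transition state by a few kcal/mol against the separated molecules. From the same complex you also find a 34.3 kcal/mol barrier at ωB97M-V/def2-TZVP//B3LYP-D3(BJ)/def2-SVP in the gas phase, in free energy (harmonic, 1 atm), above the complex of the two partners.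

And where does the step lead? The path has a reaction energy of -11.3 kcal/mol at ωB97M-V/def2-TZVP//B3LYP-D3(BJ)/def2-SVP in the gas phase, in electronic energy, between the minima at the two ends of the path. The smaller basis gives a reaction energy of -5.4 kcal/mol at B3LYP-D3(BJ)/def2-SVP in the gas phase, in electronic energy, between the minima at the two ends of the path. The two sides show a reaction energy of -15.7 kcal/mol at ωB97M-V/def2-TZVP//B3LYP-D3(BJ)/def2-SVP in the gas phase, in electronic energy, between the separate, relaxed molecules of the two sides. The blind forecast of -14.0 kcal/mol for the reaction energy in electronic energy between the separate, relaxed molecules of the two sides at ωB97M-V/def2-TZVP//B3LYP-D3(BJ)/def2-SVP in the gas phase came out 1.7 kcal/mol too high, which counts as a hit.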